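B: Where on the path does the saddle point of this step lie, and how high is it?

A: Start from the drawn structures: `C[C:8](=[O:5])[C-:7](C)[N+:2]#[C:6]C1OCCO1>>C[c:8]1[o:5][c:6](C2OCCO2)[n:2][c:7]1C`. As drawn, from left to right, this step is a ring closure of a C-acyl nitrile ylide to an oxazole.

B: Which bonds have to change?

A: One bond forms, C6-O5, between the carbonyl oxygen and the carbon at the end of the chain. As drawn, no bond breaks. C8-O5 drops to a single bond and C7-C8 rises to a double bond. C6-N2 is drawn triple on the left and stands in the ring on the right. The product is a five-membered ring holding one oxygen and one nitrogen.

B: What sits on the reacting atoms?

A: C7 and C8 each carry a methyl group, and C6 carries the dioxolane ring. The formal charges are plus on N2 and minus on C7.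

B: So how long is the forming bond at the saddle point, and how far has it come?

A: Charges are IAO charges and bond orders are Wiberg bond orders in the IAO basis, at B3LYP-D3(BJ)/def2-SVP. The optimised structure has C6-O5 measuring 2.39 Å at the transition state, and the path ends with C6-O5 measuring 1.36 Å at the product end of the path. C6-O5 stands at 14% of its change in bond order at the transition state, with a bond order of 0.21 for C6-O5.

B: Has C6-N2 moved yet, and what about the carbonyl bond and C7-C8?

A: The same structure shows a bond order of 1.16 for C7-C8, a bond order of 2.06 for C6-N2 and a bond order of 1.63 for C8-O5.

B: Does O5 hand charge to C6 on the way there?

A: For the oxygen, the calculation has O5 with a charge of -0.46 e at the reactant end of the path and O5 with a charge of -0.46 e at the transition state. For the carbon, it has C6 with a charge of -0.02 e at the reactant end of the path and C6 with a charge of 0.07 e at the transition state.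

B: Then back to my question. Where does that place the saddle point?

A: The saddle point is early.

B: And how high is the climb to it?

A: Here the level is ωB97M-V/def2-TZVP//B3LYP-D3(BJ)/def2-SVP in the gas phase, energies are told in electronic energy and a barrier is measured from the reactant at its lowest located minimum, save where something else is named. The step has a 3.5 kcal/mol barrier at ωB97M-V/def2-TZVP//B3LYP-D3(BJ)/def2-SVP in the gas phase, in electronic energy, above the reactant at its lowest located minimum.

B: Where does the step end?

A: The path closes with a reaction energy of -48.0 kcal/mol at ωB97M-V/def2-TZVP//B3LYP-D3(BJ)/def2-SVP in the gas phase, in electronic energy, between the reactant and the product, each at its lowest located minimum.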